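`COc1ccc([C:2]2=[C:9](C)[C:7](=O)[C:4](=[O:1])[N:3]2C)cc1`

A para-methoxyphenyl group sits on C2, a methyl group on C9 and a second methyl group on N3 in the reactant of `COc1ccc([C:2]2=[C:9](C)[C:7](=O)[C:4](=[O:1])[N:3]2C)cc1>>COc1ccc(/[C:2]([C:9](C)=[C:7]=O)=[N:3]\C)cc1.[C-:4]#[O+:1]`. As drawn, from left to right, this step is a loss of carbon monoxide from a pyrrole-2,3-dione to an imidoylketene. The ring of the reactant has five atoms: N3, C2, C9, C7 and C4. The double bond within this ring is C9-C2. C7 carries a carbonyl oxygen, and C4 carries a second one, O1. The two carbonyl carbons are directly bonded through C4-C7, and C4 is also bonded to the ring nitrogen N3, an amide link. N3 has three neighbours: C2, C4 and its methyl carbon. C9 also has three: C2, C7 and its methyl carbon. C2 is bonded to N3, to C9 and to a carbon of the aryl ring. Two bonds of the ring break in this step: N3-C4 and C4-C7. No new bond joins atoms that are apart in the reactant. Both broken bonds end at C4, so this atom leaves the ring with O1 alone, and the four remaining ring atoms open into a chain. C4-O1 rises to a triple bond in the carbon monoxide. N3-C2 rises to a double bond, and N3 now bears only its methyl group and C2. C9-C2 drops to a single bond. C7-C9 rises to a double bond, and C7 keeps its oxygen as the end of the new ketene unit. Both barriers are electronic energies in the gas phase, counted from the reactant at its lowest located minimum, on geometries from B3LYP-D3(BJ)/def2-SVP. 48.6 kcal/mol at M06-2X/def2-TZVP, 48.3 kcal/mol at ωB97M-V/def2-TZVP: this step's barrier moves by -0.3 kcal/mol between the two. Eight of ten of the 176 steps of its class computed alike show a move between -0.3 kcal/mol and +0.5 kcal/mol, with a median of +0.1 kcal/mol: this step lies at the lower edge of that span. Between M06-2X/def2-TZVP and ωB97M-V/def2-TZVP the class's median move is small, +0.1 kcal/mol: on a next step of this class computed alike it is the allowance that counts: 0.4 kcal/mol around the barrier at M06-2X/def2-TZVP with the median added, as in eight of ten or more of these steps. On this step itself 48.6 kcal/mol with the median added gives 48.7 kcal/mol, 0.4 kcal/mol from the 48.3 kcal/mol at ωB97M-V/def2-TZVP: within that allowance; taken as it is, the barrier at M06-2X/def2-TZVP misses that at ωB97M-V/def2-TZVP by 0.3 kcal/mol; this step is itself among the 176 steps counted.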